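The question: how high is the barrier of this step, and what does that number become as the kind of energy quoted changes?

In the reactant of `C1CC1[C:6](=[CH2:1])[CH2:4][N:8]=[N+:9]=[N-:3]>>C1CC1[C:6]([CH2:1][N:3]=[N+:9]=[N-:8])=[CH2:4]`, C4 is a methylene carbon that carries the azide group through N8, and C1 is the methylene end of the double bond to C6. C6 is bonded to both of these carbons and also bears a three-membered carbon ring. The azide chain runs from N8 through N9 to the terminal N3.

Comparing the two sides of the arrow, N3-C1 forms and N8-C4 breaks. In the carbon chain, C4-C6 rises to a double bond and C6-C1 drops to a single bond.

As drawn, from left to right, this step is a [3,3]-sigmatropic shift of an allylic azide (Winstein rearrangement).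

The molecules on the two sides of this step are the same, though atoms have changed places: the step is degenerate.

Three questions are open. How high is the saddle point between the two ends? What happens to that height from one kind of energy to the next? Where does the step finish in energy?

The setting, unless another is named: electronic energy, ωB97M-V/def2-TZVP//B3LYP-D3(BJ)/def2-SVP, the gas phase, with a barrier measured from the reactant at its lowest located minimum.

The saddle point carries a 27.3 kcal/mol barrier at ωB97M-V/def2-TZVP//B3LYP-D3(BJ)/def2-SVP in the gas phase, in electronic energy, above the reactant at its lowest located minimum.

What does zero-point energy do to this height? With that term included, the step has a 26.1 kcal/mol barrier at ωB97M-V/def2-TZVP//B3LYP-D3(BJ)/def2-SVP in the gas phase, in electronic energy with zero-point energy, above the reactant at its lowest located minimum. Going from electronic energy to electronic energy with zero-point energy at B3LYP-D3(BJ)/def2-SVP in the gas phase lowers the barrier, counted from the reactant at its lowest located minimum, by 1.2 kcal/mol.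

What happens when the thermal terms of the enthalpy enter? The step then has a 25.7 kcal/mol barrier at ωB97M-V/def2-TZVP//B3LYP-D3(BJ)/def2-SVP in the gas phase, in enthalpy, above the reactant at its lowest located minimum. Going from electronic energy to enthalpy at B3LYP-D3(BJ)/def2-SVP in the gas phase lowers the barrier, counted from the reactant at its lowest located minimum, by 1.6 kcal/mol.

Which number stands for the free energy? The harmonic treatment gives a 27.2 kcal/mol barrier at ωB97M-V/def2-TZVP//B3LYP-D3(BJ)/def2-SVP in the gas phase, in free energy (harmonic, 1 atm), above the reactant at its lowest located minimum. Going from electronic energy to free energy (harmonic, 1 atm) at B3LYP-D3(BJ)/def2-SVP in the gas phase moves the barrier, counted from the reactant at its lowest located minimum, by 0.1 kcal/mol: the two values count as about the same.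

How far does the handling of the low modes count? The other treatment of these modes gives a 26.8 kcal/mol barrier at ωB97M-V/def2-TZVP//B3LYP-D3(BJ)/def2-SVP in the gas phase, in free energy (low modes after Grimme, 1 atm), above the reactant at its lowest located minimum. Going from electronic energy to free energy (low modes after Grimme, 1 atm) at B3LYP-D3(BJ)/def2-SVP in the gas phase moves the barrier, counted from the reactant at its lowest located minimum, by 0.5 kcal/mol: the two values count as about the same.

The standard state of a free energy says at which reference concentration each dissolved species is counted.

Taken at that reference, the harmonic treatment gives a 27.2 kcal/mol barrier at ωB97M-V/def2-TZVP//B3LYP-D3(BJ)/def2-SVP in the gas phase, in free energy (harmonic, 1 M), above the reactant at its lowest located minimum. Going from electronic energy to free energy (harmonic, 1 M) at B3LYP-D3(BJ)/def2-SVP in the gas phase moves the barrier, counted from the reactant at its lowest located minimum, by 0.1 kcal/mol: the two values count as about the same.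

The other low-mode treatment, at that reference, gives a 26.8 kcal/mol barrier at ωB97M-V/def2-TZVP//B3LYP-D3(BJ)/def2-SVP in the gas phase, in free energy (low modes after Grimme, 1 M), above the reactant at its lowest located minimum. Going from electronic energy to free energy (low modes after Grimme, 1 M) at B3LYP-D3(BJ)/def2-SVP in the gas phase moves the barrier, counted from the reactant at its lowest located minimum, by 0.5 kcal/mol: the two values count as about the same.

Now the end of the step. The step has a reaction energy of -0.1 kcal/mol at B3LYP-D3(BJ)/def2-SVP in the gas phase, in electronic energy, between the minima at the two ends of the path. It also has a reaction energy of 0.0 kcal/mol at ωB97M-V/def2-TZVP//B3LYP-D3(BJ)/def2-SVP in the gas phase, in electronic energy, between the minima at the two ends of the path.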